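`CCC[C:1](CCC)=[C:4]=O.[CH:9]#[CH:8]`

One position varies in this series, the group on C1, and five groups are tried there: propyl, trifluoromethyl, fluoro, ethyl and isopropyl. Each member carries two copies of its group on that carbon of the ketene. What has to be known first is the reaction as drawn, and for the propyl member it is `CCC[C:1](CCC)=[C:4]=O.[CH:9]#[CH:8]>>CCC[C:1]1(CCC)[C:4](=O)[CH:9]=[CH:8]1`. The other four ketenes are `O=C=C(C(F)(F)F)C(F)(F)F`, `O=C=C(F)F`, `CCC(=C=O)CC` and `CC(C)C(=C=O)C(C)C`, and each meets the same partner, `C#C`.

What do all five share? Two bonds form, C1-C8 and C4-C9. C1-C4 drops to a single bond and C9-C8 drops to a double bond. The product of the propyl member, `CCC[C:1]1(CCC)[CH:8]=[CH:9][C:4]1=O`, holds a ring of four carbons, with the oxygen double-bonded to C4.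

What differs, then? Only the atoms attached to C1, and C1 is itself a ring atom of each product, joined to C4 and to C8. As drawn, the members fall into three sets. In the propyl, ethyl and isopropyl members, C1 bears carbons that carry only hydrogen and carbon, and the isopropyl group branches at the very carbon attached to C1. In the trifluoromethyl member, C1 also bears carbons, but each of these carries three fluorines. In the fluoro member, the fluorines stand directly on C1.

Does this difference touch the climb at all? Only the barriers can tell. Throughout, energies are given in electronic energy at ωB97M-V/def2-TZVP//B3LYP-D3(BJ)/def2-SVP in the gas phase, unless something else is named, and a barrier is counted from the separated molecules.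

Which barrier stands lowest? The lowest barrier in electronic energy above the separated molecules at ωB97M-V/def2-TZVP//B3LYP-D3(BJ)/def2-SVP in the gas phase in the series is 11.1 kcal/mol, for the fluoro member. How do the trifluoromethyl and propyl groups compare, both attached through carbon? The barrier in electronic energy above the separated molecules at ωB97M-V/def2-TZVP//B3LYP-D3(BJ)/def2-SVP in the gas phase for the trifluoromethyl member, 32.5 kcal/mol, is lower than that for the propyl member, 33.6 kcal/mol. Does branching at the attached carbon separate the ethyl and isopropyl members? The barrier in electronic energy above the separated molecules at ωB97M-V/def2-TZVP//B3LYP-D3(BJ)/def2-SVP in the gas phase for the ethyl member, 32.9 kcal/mol, and that for the isopropyl member, 33.6 kcal/mol, are about the same. The five barriers cover a range of 22.5 kcal/mol between the lowest and the highest value of the barrier in electronic energy above the separated molecules at ωB97M-V/def2-TZVP//B3LYP-D3(BJ)/def2-SVP in the gas phase in the series.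

A sceptic now asks what else changes from member to member, one quantity at a time. What does the whole reaction release? In rising order of the reaction energy in electronic energy between the separate, relaxed molecules of the two sides at ωB97M-V/def2-TZVP//B3LYP-D3(BJ)/def2-SVP in the gas phase: the fluoro member, -72.0 kcal/mol; the ethyl member, -43.7 kcal/mol; the propyl member, -42.3 kcal/mol, and the isopropyl member, -42.2 kcal/mol, and the trifluoromethyl member, -41.8 kcal/mol, about the same.

Now to the reacting atoms themselves, where charges are IAO charges and bond orders are Wiberg bond orders in the IAO basis, at B3LYP-D3(BJ)/def2-SVP. C1 bears the varied groups. What charge does it carry at the transition state? In rising order of the charge on C1 at the transition state: the trifluoromethyl member, -0.26 e; the ethyl member, -0.07 e, and the isopropyl member, -0.07 e, and the propyl member, -0.07 e, about the same; the fluoro member, 0.38 e. Does the charge on C1 go along with the barrier here?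

Among the five members, in four of the six pairs that differ in both, the lower barrier in electronic energy above the separated molecules at ωB97M-V/def2-TZVP//B3LYP-D3(BJ)/def2-SVP in the gas phase goes with the more positive charge on C1 at the transition state, in the other two with the more negative: the two do not go one way together.

Next comes C4, the carbon that bears the oxygen. In rising order of the charge on C4 at the transition state: the fluoro member, 0.27 e; the ethyl member, 0.30 e, and the isopropyl member, 0.30 e, and the propyl member, 0.31 e, about the same; the trifluoromethyl member, 0.37 e. Does the charge on C4 go along with the barrier here?

Among the five members, in four of the six pairs that differ in both, the lower barrier in electronic energy above the separated molecules at ωB97M-V/def2-TZVP//B3LYP-D3(BJ)/def2-SVP in the gas phase goes with the less positive charge on C4 at the transition state, in the other two with the more positive: the two do not go one way together.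

The two new bonds remain to be examined. How much of its change has C1-C8 made at the transition state? In rising order of the share of its change in bond order that C1-C8 has made at the transition state: the fluoro member, 11%; the ethyl member, 22%, and the isopropyl member, 23%, and the propyl member, 23%, and the trifluoromethyl member, 23%, about the same. And C4-C9, the other new bond? In rising order of the share of its change in bond order that C4-C9 has made at the transition state: the fluoro member, 35%; the ethyl member, 61%, and the propyl member, 61%, and the isopropyl member, 62%, and the trifluoromethyl member, 62%, about the same.

Within a single member, which of the two has come further? C4-C9 is further along than C1-C8 at the transition state of the fluoro member, and C4-C9 is further along than C1-C8 at the transition state of the propyl member.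

One thing is still open: where each transition state stands on its path. The transition state of the fluoro member is early, and the transition state of the trifluoromethyl member is central. What of the three remaining members? The transition state of the ethyl member is central, the transition state of the propyl member is central, and the transition state of the isopropyl member is central.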